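The step in question: `[Pd:4]<-1(<-[C:2]2N(c3c(C)cccc3C)C=CN2c2c(C)cccc2C)([c:3]2c(Br)[nH]c(C(N[C@H]3Cc4c(CC3)nc(s4)N)=O)c2)([Br:1])<-[CH:6](=[CH2:5]1)C(OC)=O>>[Pd:4]<-1(<-[C:2]2N(C=CN2c2c(cccc2C)C)c2c(cccc2C)C)([Br:1])[C@H:6](C(OC)=O)[CH2:5][c:3]21c(Br)[nH]c(C(=O)N[C@H]1Cc3c(CC1)nc(N)s3)c2`. The source of energies and geometries is OrbMol v2, a neural network potential. Begin at the amino group on the thiazole ring, which is fused to a six-membered carbon ring. A carbon of that ring carries the amide nitrogen, and the amide carbonyl leads to a pyrrole. Going round the pyrrole, past its ring nitrogen and the carbon holding bromine, we reach C3, which is bonded to Pd4. Also on the metal is an alkene, with a methyl ester on C6 and a plain methylene at C5. The step is the shift of an aryl carbon from palladium to a bound alkene. As drawn, C3-C5 forms, Pd4-C5 breaks, Pd4-C3 loosens, Pd4-C6 goes from dative to single and C6-C5 drops from double to single. The ligands of Pd4 at the start include a dixylyl imidazolylidene carbene and bromide. On Pd4, C3 lies opposite Br1 at the start and C6 opposite C2 at the end; rearranged forms were not computed. At the start the alkene already lies near the plane of the other ligands, and the cost of turning it from an upright form is not counted. At the end C3 still fills a site on Pd4, and the drawing gives this looser hold as an arrow.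

The forecaster had the structures, the type of step, the method and a remark on the start, but no number. The forecaster judged that an acceptor alkene favoured delivery of the aryl carbon to the end without the ester, with the metal left on C6. It reasoned that the electron-rich pyrrole, with its nucleophilic carbon-metal bond, ought to move readily. It also thought the carbene across the metal from the alkene loosened the alkene's hold and cut back-donation, leaving the alkene more electrophilic and helping the barrier down. Against that it set the neutral complex and the strongly donating bromide, which made the metal less electrophilic than in a cationic system, while the ortho bromine and the xylyl groups added some crowding yet also encouraged escape from a congested start. It counted the trade of a metal-aryl bond and alkene donation for a carbon-carbon sigma bond and a metal-alkyl bond as downhill, with the gain limited by a vacant site weakly filled by the pyrrole and by the ester on the secondary alkyl carbon. For the saddle point it pictured a geometry neither very early nor very late, with the moving carbon still on the metal.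

OrbMol v2 aims to copy ωB97M-V/def2-TZVPD, and a small network trained at this level on like steps corrected its electronic energies. The electronic energies hold no zero-point energy. The scale is gas-phase electronic energy, from the starting minimum. The step takes a climb of 9.4 kcal/mol to the saddle point. The barrier rests on one starting conformer. For the barrier the forecast was 15.0 kcal/mol, 5.6 kcal/mol too high. The second minimum sits 9.5 kcal/mol below the first. For the end minus the start the guess stood at -10.0 kcal/mol, 0.5 kcal/mol too low. The end minimum faces a barrier of 18.9 kcal/mol for the way back.

Now the geometry. At the start C3-C5 is 2.67 Å, at the transition state 1.99 Å, at the end 1.51 Å. For C3-C5 at the saddle the guess stood at 2.02 Å, 0.03 Å too long. Pd4-C3 is 2.02 Å at the start and 2.08 Å in the transition structure. On Pd4-C3 in the transition state the forecaster offered 2.12 Å, which is 0.04 Å too long. Pd4-C5 goes from 2.35 Å through 2.41 Å at the saddle to 2.69 Å. Pd4-C6 is 2.14 Å in the transition state and 2.07 Å at the end. C6-C5 passes from 1.35 Å through 1.42 Å at the saddle to 1.52 Å. Pd4-C2 reads 2.04 Å at the saddle point, against 2.02 Å at the start and 2.12 Å at the end. Pd4-Br1 passes from 2.54 Å at the start to 2.48 Å at the transition state and to 2.44 Å at the end. At the saddle point the angle C2-Pd4-Br1 comes to 90°; it is 89° at the start and 88° at the end.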